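One drawing to begin with: `C/[CH:8]=[N:4]\[C:3](C)(N)[CH:7]=O>>C[CH:8](/[N:4]=[C:3](\C)N)[CH:7]=O`. The forecaster thought at once of a formyl group that would hop from one end of a three-atom chain to the other. Read from the left, C8 is an imine carbon with a methyl group and a double bond to N4. N4 is joined to C3, a saturated carbon that carries a methyl group, an amino group and the formyl carbon C7. C3-C7 breaks and C7-C8 forms. C3-N4 rises to a double bond and C8-N4 drops to a single bond. The formyl group has moved from C3 to C8.

The forecaster expected this change to run downhill. It reasoned that the amino lone pair on C3 would conjugate into the new double bond. The forecaster judged that a plain concerted shift of a carbon group would be unfavourable. It pictured instead a bridged arrangement in which the formyl carbon C7 would pass over N4 partway between C3 and C8. The carbonyl oxygen might help with any charge that developed. The forecaster expected the amino and methyl groups on C3 to steady positive character there as C3-C7 lengthened. The forecaster reasoned that the donor on C3 and the downhill run of the step would both soften the barrier of a bridged migration. At the transition state both partial bonds should be long and roughly equal. The forecaster expected the breaking bond C3-C7 to be slightly the shorter of the two because the step would run downhill. That should make the geometry central.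

Now to the computed path, where the level is ωB97M-V/def2-TZVP//B3LYP-D3(BJ)/def2-SVP in the gas phase and the energies are given in electronic energy, unless something else is named; a barrier is counted from the minimum at the reactant end of the path. The first thing I want to know about this rearrangement is the price. The calculation puts it at a 65.1 kcal/mol barrier in electronic energy above the minimum at the reactant end of the path at ωB97M-V/def2-TZVP//B3LYP-D3(BJ)/def2-SVP in the gas phase. The blind forecast of 37.0 kcal/mol for the barrier in electronic energy above the minimum at the reactant end of the path at ωB97M-V/def2-TZVP//B3LYP-D3(BJ)/def2-SVP in the gas phase came out 28.1 kcal/mol too low. At the end of the step the calculation has a reaction energy in electronic energy between the minima at the two ends of the path at ωB97M-V/def2-TZVP//B3LYP-D3(BJ)/def2-SVP in the gas phase that comes to -12.4 kcal/mol.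

Next, the bonds that carry the formyl group across. The breaking bond starts as C3-C7 at 1.53 Å at the reactant end of the path, and the computed geometry then has C3-C7 at 2.10 Å at the transition state. The forecast of 2.05 Å for C3-C7 came out 0.05 Å too short, which counts as a hit. The bond that forms ends as C7-C8 at 1.52 Å at the product end of the path, and the computed geometry of the crossing has C7-C8 at 2.12 Å at the transition state. The forecast of 2.15 Å for C7-C8 came out 0.03 Å too long, which counts as a hit. Side by side, C7-C8 at the transition state, 2.12 Å, and C3-C7, 2.10 Å, are about the same. In that structure the reacting atoms C3, N4, C8 and C7 form a ring of four atoms.

A chemist also wants to know how much of each bond is left there, and what the charges do. The charges are IAO charges and the bond orders are of Wiberg's kind, in the IAO basis, at B3LYP-D3(BJ)/def2-SVP. The bonds to the formyl carbon show a bond order of 0.39 for C7-C8 at the transition state and a bond order of 0.33 for C3-C7. The bonds to nitrogen show a bond order of 1.27 for C3-N4 and a bond order of 1.28 for C8-N4. The formyl carbon carries 0.22 e on C7 at the reactant end of the path and 0.21 e on C7 at the transition state. The carbon that receives it carries 0.05 e on C8 at the reactant end of the path and -0.10 e on C8 at the transition state.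

Now the question of where the crossing sits along the path. As for the shape of the rearrangement, along the path the bonds change in one stage. Bond by bond, C7-C8 has covered 39% of the way to its product bond order at the transition state, and C3-C7 has covered 65% of the way to its product bond order. Of the two, C3-C7 is further along than C7-C8 at the transition state. For the step as a whole, the two forming and breaking bonds have made 52% of their change in bond order on average at the transition state. The blind forecast that the transition state would be central holds: the transition state is central.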